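`C[C:6](C)([OH:5])[C@H:9](O)[C:3](=O)O`

Notes to self on this step. The ring to watch has four atoms, C3, O5, C6 and C9, and each of its edges is a bond that changes. The reaction as drawn is `C[C:6](C)([OH:5])[C@H:9](O)[C:3](=O)O>>C[C:6](C)=[CH:9]O.O=[C:3](O)[OH:5]`.

Reading the left side, `C[C:6](C)([OH:5])[C@H:9](O)[C:3](=O)O`: C6 carries two methyl groups and the hydroxyl oxygen O5, and it is joined to C9. C9 carries a hydrogen and a second hydroxyl group, and it is joined to the carboxyl carbon C3. On the right stand `C[C:6](C)=[CH:9]O` and `O=[C:3](O)[OH:5]`. C3 now has three oxygens, one of them O5, and O5 keeps its hydrogen. So O5 has changed carbons: C3-O5 forms and C6-O5 breaks. C9-C3 breaks as well, which cuts the carbon skeleton into two species. C6-C9 rises to a double bond in the species that keeps C6 and C9. Count: one bond forms, two break, one changes its order.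

How these four edges go over from one side to the other is what these notes follow along the path. For the tracking, by bond order is meant the Wiberg bond order in the IAO basis, by charge the IAO charge. Energies come in next, and unless something else is named, an energy here is an electronic energy at B3LYP-D3(BJ)/def2-SVP in the gas phase, and a barrier is counted from the minimum at the reactant end of the path.

Look at O5 with C3 and C6, and at C9-C3, in the computed path: at 1% of the stretch of the path in which the bonds change the electronic energy at B3LYP-D3(BJ)/def2-SVP in the gas phase is 15.9 kcal/mol above the minimum at the reactant end of the path, with C3-O5 at 2.10 Å (bond order 0.10), C9-C3 at 1.54 Å (0.91), C6-O5 at 1.48 Å (0.89).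

Where does the transition state lie? The transition state comes at 54% of the stretch of the path in which the bonds change. How do C3-O5, C9-C3 and C6-O5 stand there? At 54% of the stretch of the path in which the bonds change the electronic energy at B3LYP-D3(BJ)/def2-SVP in the gas phase is 58.7 kcal/mol above the minimum at the reactant end of the path, with C3-O5 at 1.52 Å (bond order 0.73), C9-C3 at 1.70 Å (0.68), C6-O5 at 2.10 Å (0.25).

In the calculation the climb to this saddle point comes out as a 58.7 kcal/mol barrier in electronic energy above the minimum at the reactant end of the path at B3LYP-D3(BJ)/def2-SVP in the gas phase. Beside it stands a 61.0 kcal/mol barrier in electronic energy above the minimum at the reactant end of the path at ωB97M-V/def2-TZVP//B3LYP-D3(BJ)/def2-SVP in the gas phase.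

How far have the three forming and breaking bonds come at the saddle point, counted in bond order? The three forming and breaking bonds have made 56% of their change in bond order at the transition state, on average: by that measure (under 40% early, over 60% late) it is central; where it lies on the way, in per cent of the stretch, is another measure.

Where along the stretch does each of C3-O5, C9-C3 and C6-O5 pass its midpoint? C3-O5 is half changed at 40% of the stretch of the path in which the bonds change, C9-C3 is half changed at 68% of that stretch, and C6-O5 is half changed at 43% of that stretch.

And do the bonds change together or one after the other? Along the path C9-C3 lags behind C3-O5, and along the path C9-C3 lags behind C6-O5. Along the path the bonds change in one stage.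

Now stay with O5 and C9-C3: at 96% of the stretch of the path in which the bonds change the electronic energy at B3LYP-D3(BJ)/def2-SVP in the gas phase is 33.1 kcal/mol above the minimum at the reactant end of the path, with C3-O5 at 1.36 Å (bond order 1.00), C9-C3 at 2.28 Å (0.10), C6-O5 at 2.49 Å (0.01).

The point at 96% of that stretch is not the path's end: its energy stands 27.0 kcal/mol above the minimum at the product end of the path. The step as a whole has a reaction energy in electronic energy between the minima at the two ends of the path at B3LYP-D3(BJ)/def2-SVP in the gas phase that comes to 6.1 kcal/mol.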